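On seeing `c1n(c2c(c(N)nc[n:2]2)c1Cl)[C@@H]1C(=C)[C@@](CO)(C)[C@@H](O)[C@H]1O.[CH2:6]([Br:5])C=C>>C(=C)[CH2:6][n+:2]1cnc(N)c2c(Cl)cn([C@@H]3C([C@@](CO)(C)[C@H]([C@H]3O)O)=C)c12.[Br-:5]`, the forecaster thought about charge: two neutral partners would give a cationic ring and a bromide anion. As drawn, the step is a substitution of halide by a pyridine-type nitrogen. Two bonds to track here: N2-C6 forms and C6-Br5 breaks.

The forecaster reasoned that this separation of charge would cost energy. It also expected a late transition state, with much of the charge transfer achieved there. Several things should help. The amino group should push electron density onto N2, and the fused pyrrole ring should add to that. The forecaster expected the chlorine to withdraw slightly. The vinyl group beside C6 should activate that carbon, and bromide should be a good leaving group. The forecaster thought the carbocyclic substituent near N2 would get in the way of the attack. The forecaster reasoned that the hydroxyl groups might partly offset this by reaching the departing bromide. The forecaster concluded that these effects would net out to one figure for the barrier. A late transition state should leave the carbon-bromine bond well stretched, and it should leave the forming nitrogen-carbon bond fairly short. The forecaster guessed a length for each.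

Now the calculation. OrbMol v2 (a neural network potential) provided both energies and geometries. For the energy, gas-phase free energy (1 atm, 298 K, low modes treated after Grimme) is meant, counted from the partners' complex, unless said otherwise.

How high is the climb? This step shows a barrier that comes to 36.1 kcal/mol. The blind guess of 24.0 kcal/mol for the barrier came out 12.1 kcal/mol too low. The barrier belongs to one starting conformer.

Next, the geometry, beginning with the two outer pictures as yardsticks. The reactants have C6-Br5 of length 1.96 Å at the reactant end, and the product has N2-C6 measuring 1.48 Å at the product end of the path.

Then the saddle point itself. Wiberg bond orders and charges come from GFN2-xTB. The saddle point carries N2-C6 with a bond order of 0.40 at the saddle point beside C6-Br5 with a bond order of 0.40.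

Lengths in that same picture, one bond at a time. Take the forming bond: the computed structure has an N2-C6 separation of 1.93 Å at the transition state. The guess of 2.03 Å for N2-C6 lay 0.10 Å too long. Then the breaking bond: the same structure has C6-Br5 at 2.62 Å at the saddle point. The forecast of 2.50 Å for C6-Br5 was 0.12 Å too short. The potential approximates ωB97M-V in def2-TZVPD.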